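`C[c:6]1[cH:8][cH:2]c(=O)o[cH:1]1.CC(C)(C)[C:7]#[CH:4]>>CC(C)(C)[C:7]1=[CH:4][C@H:1]2OC(=O)[C@@H:2]1[CH:8]=[C:6]2C`

`C[c:6]1[cH:8][cH:2]c(=O)o[cH:1]1.c1ccc([C:7]#[CH:4])nc1>>C[C:6]1=[CH:8][C@H:2]2C(=O)O[C@@H:1]1[CH:4]=[C:7]2c1ccccn1`

As drawn, from left to right, either reaction is a Diels-Alder reaction of a 2-pyrone with an alkyne.

Same in the tert-butyl member and the 2-pyridyl member: the pyrone. It is a six-membered lactone ring of five carbons and one oxygen. The carbonyl carbon sits between the ring oxygen and C2, then the ring runs on through C8 and C6 to C1, which closes back onto the ring oxygen. C6 carries a methyl group. The diene is the drawn stretch of C2, C8, C6 and C1, with C2 and C1 as its ends.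

The partner in each case is a terminal alkyne: C4 carries a hydrogen, C7 carries the group.

Bond changes, the same in both: C2-C7 forms and C1-C4 forms. Nothing is drawn as breaking. C2-C8 drops to a single bond, C6-C1 drops to a single bond, and C8-C6 rises to a double bond. The triple bond C7-C4 is a double bond in the product.

The one change is the group on C7, an atom that gains a bond: a tert-butyl group in one member, and in the other a pyridine ring joined through the carbon next to its nitrogen.

Each product is a bridged bicyclic lactone with C1 and C2 as bridgeheads. Three bridges link them: the ring oxygen and carbonyl carbon, C8 and C6 with the methyl group, and C4 and C7 with the varied group.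

No structure is optimised anew in the solvent model: the geometries are the gas-phase ones; no lower barrier is named where the two lie within 1.0 kcal/mol; the two barriers have the same kind of zero: the separated molecules; every barrier below is an electronic energy at B3LYP-D3(BJ)/def2-SVP.

For the tert-butyl member the barrier in the gas phase is 18.5 kcal/mol, for the 2-pyridyl member it is 15.3 kcal/mol; between the two lies a gap of 3.2 kcal/mol, the 2-pyridyl member being the lower.

In a conductor-like polarizable continuum model of toluene the barrier is 19.0 kcal/mol for the tert-butyl member and 16.1 kcal/mol for the 2-pyridyl member: the two lie 2.9 kcal/mol apart, and the 2-pyridyl member has the lower barrier.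

Set against the gas phase, the conductor-like model of toluene moves the tert-butyl member's barrier by +0.5 kcal/mol and the 2-pyridyl member's by +0.8 kcal/mol; the gap between the two, counted as the 2-pyridyl member's barrier less the tert-butyl member's, changes from -3.2 kcal/mol to -2.9 kcal/mol, by 0.3 kcal/mol.

With 533 pairs of 315 reactions of this class counted, a single barrier moves by a median of 0.7 kcal/mol, the gap of a pair by a median of 0.2 kcal/mol, signs left aside; eight of ten gaps stay within 0.5 kcal/mol; where the gap is called in the gas phase, in 344 pairs, the order holds in the conductor-like model of toluene in 320, turns in none and is too close to call in 24; this pair is one of those counted.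

Where a further pair of the class comes in, take the gap in the gas phase as the estimate of the gap in the conductor-like model of toluene, usually to within 0.5 kcal/mol; against a gap's 0.2 kcal/mol, a barrier's own median move is 0.7 kcal/mol: twice as much or more; these numbers leave aside how near the continuum model comes to the truth.

Here the gap moves by 0.3 kcal/mol, which is within the allowance of 0.5 kcal/mol; and the order stands: the lower barrier is the 2-pyridyl member's in the gas phase and in the conductor-like model of toluene.

How often such an estimate holds was counted on some computed cases of the class; for further cases it may hold less often.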